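The question: in the step `F[C:5]F.COC(=O)[C:9]1=[CH:7]CCC1=O>>COC(=O)[C@@:9]12C(=O)CC[C@@H:7]1[C:5]2(F)F`, which bonds are new on the product side, which are gone, and what does the calculation say of the two sides?

Answer: at C5 stand two fluorine atoms, and that carbon has no other partner in `F[C]F`. At C9 stand the methyl ester group and the ketone carbonyl carbon of the ring, while C7 carries one hydrogen. The second molecule, `COC(=O)C1=CCCC1=O`, is a five-membered carbon ring with one ketone group and one double bond in the ring. The step drawn here, read from left to right, is an addition of a singlet carbene to an alkene (cyclopropanation).

The left side holds two molecules and the right side one. Two new bonds stand on the product side: C5-C9 forms and C5-C7 forms, and both start from the same carbon. The ring bond C9-C7, drawn double on the left, drops to a single bond. No bond is gone, since no pair of atoms bonded on the left is parted on the right. C5, C7 and C9 close a new ring. The product `COC(=O)[C@@:9]12C(=O)CC[C@@H:7]1[C:5]2(F)F` is a three-membered ring fused to a five-membered ring along one shared edge. C9 and C7, the two carbons shared by both rings, are drawn as stereocentres.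

A reaction energy here is the product side's energy less the reactant side's, taken between the separate, relaxed molecules of the two sides; everything here is at B3LYP-D3(BJ)/def2-SVP in the gas phase, the geometries and harmonic frequencies too; the class is one in which two molecules become one; each species counts as an ideal gas at 1 atm, 298.15 K. The electronic reaction energy of this step, -49.8 kcal/mol, becomes -33.3 kcal/mol in free energy: the correction amounts to +16.5 kcal/mol. Two molecules end as one, so free motion has turned into vibration: the entropy term alone comes to +13.6 kcal/mol; the rest of the correction, +2.9 kcal/mol, is zero-point energy and thermal enthalpy. Whatever the class, over 22,021 computed steps in which two molecules become one, the largest with 28 non-hydrogen atoms, the median correction is +18.1 kcal/mol, four in five from +16.1 kcal/mol to +19.7 kcal/mol; for a similar step of a class not counted here: add 18.1 kcal/mol to its electronic reaction energy; margin 2.0 kcal/mol. That count is mostly of cycloadditions, though, and a whole class of any kind can lie outside its margin, often at about 15 kcal/mol. Within the class, over 134 counted steps, the correction has its median at +16.7 kcal/mol; +16.1 kcal/mol to +17.2 kcal/mol holds four of five; this step's own correction lies inside that range. For a further step of the class: add 16.7 kcal/mol to its electronic reaction energy to obtain the one in free energy; margin 0.6 kcal/mol, as far as that range reaches from the median; what the margin covers is the correction's spread, not the error of a reaction energy. Worked on this step, the rule by the count of molecules gives -31.7 kcal/mol; computed: -33.3 kcal/mol; 1.6 kcal/mol apart, inside the count's margin of 2.0 kcal/mol. The class's rule on this step: -49.8 kcal/mol plus 16.7 kcal/mol gives -33.1 kcal/mol, 0.2 kcal/mol from the computed -33.3 kcal/mol, inside the class's margin of 0.6 kcal/mol; here the class's rule comes nearer.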